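The heavy atoms of the bonds to be made and broken carry their labels in the reaction as drawn: `[CH3:6][OH:3].COc1ccc([C@@H](C)[CH:8]=[O:7])cc1>>[CH2:6]=[O:3].COc1ccc([C@@H](C)[CH2:8][OH:7])cc1`. As drawn, from left to right, this step is an uncatalysed transfer of two hydrogens from an alcohol to a carbonyl group.

The alcohol is methanol, `[CH3:6][OH:3]`. Its single carbon, C6, is bound to the oxygen O3 and to three hydrogens, one of which is named H6, and O3 carries the hydrogen H3. The carbonyl partner, `COc1ccc([C@@H](C)[CH:8]=[O:7])cc1`, is an aldehyde. Its carbonyl carbon C8 has a double bond to O7, one unnamed hydrogen and a bond to a stereogenic carbon. That stereogenic carbon bears a methyl group, a hydrogen and a benzene ring, and the ring carries a methoxy group para to the stereogenic carbon. The alcohol contributes four reacting atoms: C6, O3, H6 and H3. The aldehyde contributes two: C8 and O7.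

Two bonds form, H6-C8 and H3-O7, and two bonds break, H6-C6 and O3-H3. H6 passes from one carbon to another, and H3 passes from one oxygen to another. C6-O3 rises to a double bond, and C8-O7 drops to a single bond. The two unnamed hydrogens on C6 keep their places. On the aldehyde side, the stereogenic carbon, its methyl group, the benzene ring and the methoxy group are drawn with the same connections on both sides of the arrow, and the stereogenic carbon keeps its drawn configuration.

One product is formaldehyde, `[CH2:6]=[O:3]`, in which C6 bears two hydrogens and a double bond to O3. The other is the primary alcohol `COc1ccc([C@@H](C)[CH2:8][OH:7])cc1`, in which C8 now bears two hydrogens and O7 bears the former H3.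

Counted from the separated molecules; in this class two molecules meet at the saddle point; all at B3LYP-D3(BJ)/def2-SVP, geometries and harmonic frequencies too, as ideal gases at 298.15 K and 1 atm each. A Gibbs free energy of activation adds to the electronic barrier the changes in zero-point energy, thermal enthalpy and, times minus the temperature, entropy. A correction of +9.7 kcal/mol leads from 22.0 kcal/mol in electronic energy to 31.7 kcal/mol in free energy. The entropy term alone comes to +13.1 kcal/mol: at the saddle point two molecules move as one unit, and free motion has turned into vibration. 91 reactions counted for the class: a median correction of +9.7 kcal/mol, four in five between +8.9 kcal/mol and +10.4 kcal/mol; here it lies inside that range. What to try on a further reaction of the class: add 9.7 kcal/mol, allow a margin of 0.8 kcal/mol; at least four cases in five stayed inside that. Here: 31.7 kcal/mol by the sum, 31.7 kcal/mol by the calculation: 0.0 kcal/mol apart, inside the margin.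

How often such an estimate holds was counted on some computed cases of the class; for further cases it may hold less often.

On the same geometries the more reliable ωB97M-V/def2-TZVP gives this step an electronic barrier of 30.1 kcal/mol.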